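Start with what hangs on the reacting carbons. One partner, `[O:1]=[C:7]=CCl`, is a chloroketene: its central carbon C7 carries O1 by a double bond, and on its other side C7 is double-bonded to a carbon that bears one chlorine and one hydrogen. That chlorine sits one atom away from C7, on a carbon outside the bonds that change. The other partner, `O=[C:4]=[CH:6]Br`, is a bromoketene: its central carbon C4 carries an oxygen by a double bond, and its end carbon C6 bears one bromine and one hydrogen directly. So one halogen stands on a reacting atom and the other stands next to one. The whole step is drawn as `ClC=[C:7]=[O:1].O=[C:4]=[CH:6]Br>>O=[C:4]1[O:1]/[C:7](=C\Cl)[C@@H:6]1Br`. The step drawn here, read from left to right, is a [2+2] cycloaddition of two ketenes to a 4-alkylidene beta-lactone (the diketene type).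

The drawing tells which bonds are at stake. Two bonds form, C6-C7 and C4-O1. C6-C4 drops to a single bond, and C7-O1 drops to a single bond. The drawn product has a four-membered ring. Going round that ring one meets C4, O1, C7 and C6. C4 keeps its outer oxygen, C7 keeps its double bond to the chlorine-bearing carbon outside the ring, and C6 keeps its bromine and its hydrogen.

The forecaster reasoned that C6 would be the nucleophilic end of the bromoketene and that C7 would be the electrophilic carbon of the chloroketene. It reasoned that the bond between these two would come first and would push charge onto O1. The forecaster expected O1 then to close onto C4. The forecaster pictured a path in two stages: the carbon-carbon union, then a closure at oxygen. It judged that the transition state would be central, because the ring would still be open there. The forecaster thought the barrier would come from rehybridising the two ketene units and from twisting them into the ring geometry. It guessed a value for that barrier.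

Now to the calculation. Barriers are counted from the complex of the two partners; unless something else is named they are given in electronic energy, in the gas phase, at B3LYP-D3(BJ)/def2-SVP. By bond order is meant the Wiberg bond order in the IAO basis, by charge the IAO charge. Two gaps are the things to watch along the path: the one between C6 and C7, and the one between C4 and O1. Each comes with its distance and its bond order. 25% into the stretch of the path in which the bonds change, the electronic energy at B3LYP-D3(BJ)/def2-SVP in the gas phase stands at 15.0 kcal/mol above the complex of the two partners; C6-C7 is 1.87 Å long (bond order 0.45), C4-O1 is 2.72 Å long (0.07).

Where does the transition state lie? The transition state lies at 30% of the stretch of the path in which the bonds change. And how high is that saddle point? The calculation finds a barrier in electronic energy above the complex of the two partners at B3LYP-D3(BJ)/def2-SVP in the gas phase that comes to 15.4 kcal/mol. Beside it stands a barrier in electronic energy above the complex of the two partners at ωB97M-V/def2-TZVP//B3LYP-D3(BJ)/def2-SVP in the gas phase that comes to 16.4 kcal/mol. The blind forecast of 28.0 kcal/mol for the barrier in electronic energy above the complex of the two partners at B3LYP-D3(BJ)/def2-SVP in the gas phase was 12.6 kcal/mol too high.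

What do the two new bonds look like at the saddle point? C6-C7 is further along than C4-O1 at the transition state. On where the saddle point falls, the blind forecast that the transition state would be central does not hold: judged by how far the bond changes have come, the transition state is early.

Do the two new bonds change together or one after the other? C6-C7 is half changed at 27% of the stretch of the path in which the bonds change; C4-O1 is half changed at 71% of that stretch. As for the sequence, the blind forecast that C6-C7 would change before C4-O1 along the path holds: along the path C4-O1 lags behind C6-C7. Then the shape of the path as a whole. The forecast that the path would run in two stages does not hold: along the path the bonds change in one stage.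

One more stop remains: the same two gaps, on the far side of the saddle point. 76% into the stretch of the path in which the bonds change, the electronic energy at B3LYP-D3(BJ)/def2-SVP in the gas phase stands at 0.6 kcal/mol below the complex of the two partners; C6-C7 is 1.53 Å long (bond order 0.92), C4-O1 is 1.81 Å long (0.56). The point at 76% of that stretch is not the path's end: its energy stands 31.1 kcal/mol above the minimum at the product end of the path. The calculation gives a -31.7 kcal/mol reaction energy in electronic energy between the minima at the two ends of the path at B3LYP-D3(BJ)/def2-SVP in the gas phase.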